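When `FC(F)(F)O[C:4]1=[C:3](C(F)(F)F)[C@H:7]2CC[C@@H:2]1[C:1]2=[O:9]` and `Fc1cccc([C:4]2=[C:3](C(F)(F)F)[C@@H:7]3CC[C@H:2]2[C:1]3=[O:9])c1` each give up their carbonyl bridge, how much does the group on C4 change the barrier?

We write the trifluoromethoxy case out whole: `FC(F)(F)O[C:4]1=[C:3](C(F)(F)F)[C@H:7]2CC[C@@H:2]1[C:1]2=[O:9]>>[O+:9]#[C-:1].FC(F)(F)O[C:4]1=[CH:2]CC[CH:7]=[C:3]1C(F)(F)F`. C1 carries O9 and bridges C2 and C7. C2-C1 and C7-C1 break, and C1 leaves with O9 as carbon monoxide. C2-C4 rises to a double bond, C3-C7 rises to a double bond, C1-O9 rises to a triple bond, and C4-C3 drops to a single bond. What remains is a six-membered ring with two carbon-carbon double bonds.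

The members differ in one group: trifluoromethoxy on C4 in one, 3-fluorophenyl on C4 in the other. C4 is an end of neither breaking bond. It is bonded directly to C2, and C3 stands between it and C7. That placing gives us our questions. Does the barrier move with this change? Does C2, the atom next to the group, carry a different charge in the two members? How do C2-C1 and C7-C1 stand at each saddle point? Where does each member end?

We start with a convention for our energies: unless the sentence names something else, read every energy as electronic energy at ωB97M-V/def2-TZVP on geometries from B3LYP-D3(BJ)/def2-SVP in the gas phase and every barrier as measured from the reactant at its lowest located minimum. For the two barriers themselves, going from the 3-fluorophenyl member to the trifluoromethoxy member lowers the barrier in electronic energy above the reactant at its lowest located minimum at ωB97M-V/def2-TZVP//B3LYP-D3(BJ)/def2-SVP in the gas phase by 2.1 kcal/mol, from 37.8 kcal/mol to 35.7 kcal/mol.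

Now we turn to the transition states, and for what comes next, bond orders are Wiberg bond orders in the IAO basis and charges are IAO charges, at B3LYP-D3(BJ)/def2-SVP. As for the place on the path, the transition state is central in both members.

We begin at C2, the atom bonded to C4. What charge does it carry in each member? The charge on C2 at the transition state of the 3-fluorophenyl member, -0.11 e, is more positive than that at the transition state of the trifluoromethoxy member, -0.14 e.

And how do the two breaking bonds stand against each other? C7-C1 and C2-C1 are about equally far along at the transition state of the 3-fluorophenyl member. Setting the members side by side, the two members are about the same in the share of its change in bond order that C2-C1 has made, the share of its change in bond order that C7-C1 has made, the charge on C7 and the charge on C1, all at the transition state.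

Where does each member end, once carbon monoxide has gone? The reaction energy in electronic energy between the separate, relaxed molecules of the two sides at ωB97M-V/def2-TZVP//B3LYP-D3(BJ)/def2-SVP in the gas phase for the trifluoromethoxy member, 5.3 kcal/mol, is lower than that for the 3-fluorophenyl member, 8.1 kcal/mol.

We close on the level used for the geometries: the barrier in electronic energy above the reactant at its lowest located minimum at B3LYP-D3(BJ)/def2-SVP in the gas phase for the 3-fluorophenyl member, 35.4 kcal/mol, is higher than that for the trifluoromethoxy member, 33.3 kcal/mol.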